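On seeing `[O-:2][c:8]1c(cnc2c(-c3ncccc3)cnn21)-c1cscc1.[CH3:7][Cl:3]>>c1(-c2[c:8](n3ncc(-c4ncccc4)c3nc2)[O:2][CH3:7])cscc1.[Cl-:3]` the forecaster pictured O2 attacking the methyl carbon C7 from the side opposite Cl3. The step is an SN2 attack on an alkyl halide by an aryloxide. In the substrate `c12ncc(-c3cscc3)[c:8](n1ncc2-c1ccccn1)[O-:2]`, O2 carries the formal negative charge and is bonded to C8 of a fused pair of rings, one six-membered and one five-membered. A thienyl group stands on the ring carbon next to C8, and a pyridyl group stands on the five-membered ring. The other partner is the chloromethane `[CH3:7][Cl:3]`. As drawn, O2-C7 forms and C7-Cl3 breaks.

The forecaster judged O2 a weak nucleophile for an oxygen anion. It reasoned that the charge would spread through C8 into the fused rings and out to the ring nitrogens. The forecaster thought the pyridyl and thienyl groups would stabilise that charge further. Such an anion should gain little from displacing chloride, and the forecaster concluded that the step would have little driving force. It reasoned that the electronic energy of the transition state would lie only modestly above the isolated molecules. The forecaster argued that counting free energy from separated molecules would add an entropy penalty, because two particles become one. Those two contributions should then give the free energy barrier. For the geometry, the forecaster reasoned from the same weak nucleophile and the same small driving force. It expected C7-Cl3 to be stretched beyond its starting length at the saddle point, and it expected O2-C7 to remain well beyond its final length there.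

Now the calculation. A neural network potential named OrbMol v2 gave the energies and structures. The zero is the separated molecules, with gas-phase free energy (low modes treated after Grimme, 298 K, 1 atm), where nothing else is named. How high is the step? The calculation finds a barrier that comes to 32.5 kcal/mol. The blind forecast of 19.0 kcal/mol for the barrier proved 13.5 kcal/mol too low. The path was traced from a single starting conformer.

Next comes the geometry. GFN2-xTB yielded the Wiberg bond orders and the charges. The three reacting atoms O2, C7 and Cl3 form an angle O2-C7-Cl3 of 173° at the saddle. For the carbon-chlorine bond, the optimised structures have C7-Cl3 of length 1.80 Å in the path's first minimum and C7-Cl3 measuring 2.46 Å at the saddle. The forecast of 2.17 Å for C7-Cl3 lay 0.29 Å too short.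

The bonding at the transition state comes in numbers as well, with a C7-Cl3 bond order of 0.34 and an O2-C7 bond order of 0.50. On the ring side of the oxygen, the computed structure has an O2-C8 bond order of 1.36. Between the two partners, the substrate has given up charge at the saddle point, and the chloromethane has taken up charge at the transition state.

The last distance belongs to the new carbon-oxygen bond, and the optimised structures have O2-C7 measuring 1.46 Å at the product end and O2-C7 measuring 1.82 Å at the transition state. The forecast of 1.93 Å for O2-C7 ended up 0.11 Å too long. The potential imitates ωB97M-V with def2-TZVPD.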